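The bonds to be made and broken are read off `Cn1c([N+](=O)[O-])cnc1[S@@+:8](CCOc1ccc(C(=O)[O-])cc1)[O-:2].[Br:1][CH2:3]C=C>>C=C[CH2:3][O:2][S@+:8](CCOc1ccc(C(=O)[O-])cc1)c1ncc([N+](=O)[O-])n1C.[Br-:1]`: O2-C3 forms and C3-Br1 breaks. The drawing shows an SN2 attack on an alkyl halide by an anion.

What sits on the reacting atoms? C3 is the methylene carbon of the allyl bromide, and it carries Br1 and a vinyl group. O2 carries a formal negative charge and is bonded to S8, which carries a formal positive charge. S8 also bears a ring and a chain. The ring is five-membered, with a nitro group and a methyl group on nitrogen; the chain runs through an oxygen to a benzene ring that bears a carboxylate group.

What has to be known about the two bonds? Their reference lengths come from the two sides of the step: the computation returns a C3-Br1 length of 1.98 Å at the start of the path, and O2-C3 at 1.50 Å at the path's product end. And at the transition state? The optimised structure has O2-C3 of length 1.96 Å and C3-Br1 at 2.94 Å in the transition state.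

Lengths of two different bonds say little about how far each has changed, so bond orders are needed. Wiberg bond orders and charges stem from GFN2-xTB. The computed values are an O2-C3 bond order of 0.32 in the transition state and a C3-Br1 bond order of 0.33. O2 is bonded to S8 on both sides as drawn, so what is that bond like here? The structure has an S8-O2 bond order of 1.54.

Which partner supplies the electrons for the new bond? The substrate has given up charge at the transition state, and the allyl bromide has taken up charge at the transition state.

One question remains: how high does the barrier lie? Both geometries and energies were produced by OrbMol v2, which is a neural network potential. The zero is the partners' complex, in gas-phase electronic energy, save where noted. This step has a barrier that comes to 35.6 kcal/mol. The path was followed from a single initial conformer. The potential stands in for ωB97M-V with def2-TZVPD.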